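The two reactions are drawn as `[CH:7]#[N+:3][O-:4].CC(=O)/[CH:9]=[CH:8]/C(C)C>>CC(=O)[C@@H:9]1[O:4][N:3]=[CH:7][C@H:8]1C(C)C` for the isopropyl member and `[CH:7]#[N+:3][O-:4].CC(=O)/[CH:9]=[CH:8]/C(F)(F)F>>CC(=O)[C@@H:9]1[O:4][N:3]=[CH:7][C@H:8]1C(F)(F)F` for the trifluoromethyl member. Taken from left to right as drawn, the one reaction is a 1,3-dipolar cycloaddition of a nitrile oxide to an alkene and so is the other.

Both left-hand sides hold the same nitrile oxide, a chain of C7, N3 and O4 with a formal positive charge on N3 and a formal negative charge on O4, and an alkene with the double bond C8-C9 and an acetyl group on C9. Each right-hand side is one molecule, in which O4, N3, C7, C8 and C9 form a five-membered ring. The right-hand side has two bonds that the left-hand side has not: C7-C8 and O4-C9. C7-N3 is triple on the left-hand side and double on the right-hand side, and the formal charges on N3 and O4 are gone. C8-C9 drops to a single bond. The one group that is changed stands on C8: an isopropyl group in the isopropyl member, a trifluoromethyl group in the trifluoromethyl member. C8 is itself an atom whose bonds change. On the left-hand side the group sits on this alkene carbon, and on the right-hand side on this ring carbon, bonded to C7 and C9, so on each side it stands directly on such an atom.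

In the solvent model no structure is relaxed again: reactants and products stand as optimised in the gas phase; only the medium changes; the reaction energies stay electronic and at B3LYP-D3(BJ)/def2-SVP; two reaction energies within 1.0 kcal/mol of each other are too close to call; otherwise the more negative one is named as the lower; both reaction energies are defined alike: the difference between the separate, relaxed molecules of the two sides, with the left-hand side subtracted. In the gas phase the reaction energy of the isopropyl member is -41.3 kcal/mol and that of the trifluoromethyl member -43.5 kcal/mol; the two differ by 2.2 kcal/mol, with the trifluoromethyl member the lower. In a conductor-like polarizable continuum model of toluene the isopropyl member shows a reaction energy of -40.6 kcal/mol, the trifluoromethyl member one of -42.7 kcal/mol: the trifluoromethyl member is lower in reaction energy by 2.1 kcal/mol. The difference, the trifluoromethyl member's reaction energy less the isopropyl member's, is what a formal exchange would cost or give: the trifluoromethyl member's reaction forwards together with the isopropyl member's backwards. Between the gas phase and the conductor-like model of toluene the shifts in reaction energy are +0.7 kcal/mol for the isopropyl member, +0.8 kcal/mol for the trifluoromethyl member; with its sign, the difference is -2.2 kcal/mol before and -2.1 kcal/mol after the change, 0.1 kcal/mol apart. For 865 pairs from 961 reactions of the class, a pair's difference changes by a median of 0.3 kcal/mol, against 0.4 kcal/mol for a reaction energy alone, both as sizes; in eight pairs out of ten the change is 0.7 kcal/mol or less; ranking is possible in the gas phase for 624 pairs: in the conductor-like model of toluene the ranking comes out the same in 589, opposite in none, too close to call in 35; this pair was itself counted. Given a further pair from this class, the difference in the conductor-like model of toluene can be put equal to the one in the gas phase, a rule that is off by 0.7 kcal/mol or less eight times out of ten; of the 624 ranked pairs the ranking survives in 589; single reaction energies are shifted more, but less than twice as much: 0.4 kcal/mol against 0.3 kcal/mol in the median; whether the continuum model is right in itself, these counts do not say. The rule, applied to this pair, misses by 0.1 kcal/mol, within the 0.7 kcal/mol allowed; and the trifluoromethyl member keeps the lower reaction energy from the gas phase to the conductor-like model of toluene.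

How often such an estimate holds was counted on some computed cases of the class; for further cases it may hold less often.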